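Start with the bonds in `CNC[C:4](C)(N)[CH2:7][NH2:1]>>[NH2+:1]=[CH-:7].CNC[CH:4](C)N`: C4-H7 forms, C7-H7 breaks and C4-C7 breaks. The steps of one class all share one pattern of changing bonds between the same elements; in this step a carbon-hydrogen bond forms, a carbon-carbon bond breaks, a carbon-hydrogen bond breaks and a carbon-nitrogen single bond becomes a double bond; the members are steps that start from one molecule, taken from two public data sets and computed anew. The sorting looks at the changing bonds and at which of them share an atom, at nothing beyond in the molecule; the members hold up to 10 non-hydrogen atoms.

The reactant `CNC[C:4](C)(N)[CH2:7][NH2:1]` is an open chain with three nitrogens and no ring, and as drawn it carries no formal charge. Its centre is C4, a carbon with no hydrogen on it and four neighbours: a methyl group, an amino group, a methylene arm ending in a methylamino group, and C7. C7 is a methylene carbon that holds H7, a second hydrogen and N1, and N1 is an amino nitrogen with two hydrogens. H7 passes from C7 to C4, the two carbons of the bond that is lost. At the saddle point C4, C7 and H7 form a ring of three atoms, with N1 outside it. The C7-N1 bond, drawn single in the reactant, rises to a double bond. One molecule gives two: `[CH-:7]=[NH2+:1]`, made up of C7 and N1, where C7 bears one hydrogen and a formal negative charge and N1 bears two hydrogens and a formal positive charge; and `CNC[CH:4](C)N`, where C4 now bears the former H7.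

On geometries from B3LYP-D3(BJ)/def2-SVP throughout: electronic energies in the gas phase, with barriers from the minimum at the reactant end of the path. At B3LYP/def2-SVP this step's barrier is 74.1 kcal/mol, at B3LYP-D3(BJ)/def2-SVP 74.5 kcal/mol: a move by +0.4 kcal/mol. Among the 94 steps of its class computed alike the median move is 0.0 kcal/mol; between -0.5 kcal/mol and +0.4 kcal/mol lie eight of ten: this step lies at the upper edge of that span. A small median move, 0.0 kcal/mol: the allowance is what to mind; take the barrier at B3LYP/def2-SVP of a next step computed alike and add the median of its class; the barrier at B3LYP-D3(BJ)/def2-SVP should lie within 0.5 kcal/mol of that: in the class itself that held for eight of ten or more of the steps. On this step itself the barrier at B3LYP/def2-SVP lies 0.4 kcal/mol from the one at B3LYP-D3(BJ)/def2-SVP; the median added brings it to 74.1 kcal/mol, 0.4 kcal/mol away: within the allowance. This step belongs to the 94 steps counted. This step's barrier is better taken from ωB97M-V/def2-TZVP, which on the same geometries gives 82.5 kcal/mol.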